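Which bonds does the step `[CH:7]#[N+:1][CH2-:5].COC(=O)[C:6](CO)=[CH2:3]>>COC(=O)[C@@:6]1(CO)[CH2:5][N:1]=[CH:7][CH2:3]1` make and break, and what stands at its reacting atoms? The step drawn here, read from left to right, is a 1,3-dipolar cycloaddition of a nitrile ylide to an alkene. C7-C3 and C5-C6 are the two bonds to be made, and neither exists on the left side. No bond breaks outright. C3-C6 drops to a single bond. On the left stands the nitrile ylide `[CH:7]#[N+:1][CH2-:5]`, a chain of three heavy atoms, C7, N1 and C5, with a triple bond from C7 to N1, a formal positive charge on N1 and a formal negative charge on C5. C7 bears one hydrogen and C5 bears two. Beside it stands the alkene `[CH2:3]=[C:6](CO)C(=O)OC`. C3 is its methylene end, and C6, the other carbon of the double bond, carries the methyl ester group and a hydroxymethyl group. The right side is one neutral molecule, `COC(=O)[C@:6]1(CO)[CH2:3][CH:7]=[N:1][CH2:5]1`, with a five-membered ring of C6, C5, N1, C7 and C3. The ring's link between nitrogen and C7 is a double bond, where the ylide has a triple bond. C6 has four carbon neighbours: C3, C5, the ester carbon and the hydroxymethyl carbon. It is drawn as a stereocentre with a defined configuration. The two levels differ in how the energy is computed, not in the structures: the geometries are those of B3LYP-D3(BJ)/def2-SVP; the comparison is of electronic energies in the gas phase; a reaction energy is the difference between the separate, relaxed molecules of the two sides. The reaction energy of this step is -71.7 kcal/mol at B3LYP-D3(BJ)/def2-SVP, -66.0 kcal/mol at B3LYP-D3(BJ)/def2-TZVP: the reaction energy shifts by +5.7 kcal/mol. Over 262 counted steps of this class, the shift has its median at +4.9 kcal/mol; +4.1 kcal/mol to +5.8 kcal/mol holds eight of ten; this step is among those counted and lies inside that span. Given a further step of the class, the reaction energy at B3LYP-D3(BJ)/def2-TZVP is estimated as the one at B3LYP-D3(BJ)/def2-SVP plus 4.9 kcal/mol; 0.9 kcal/mol is the margin, as far as that span reaches from the median; that margin is on the change of level alone. Applied to this step, the rule turns -71.7 kcal/mol into -66.8 kcal/mol (plus 4.9 kcal/mol); the calculation at B3LYP-D3(BJ)/def2-TZVP has -66.0 kcal/mol; the difference, 0.8 kcal/mol, is inside the margin. B3LYP-D3(BJ)/def2-TZVP puts this step's reaction energy too high: on the same geometries ωB97M-V/def2-TZVP gives -77.8 kcal/mol.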